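Notes to self on a ring-opening with a hydrogen shift. The forecaster could see the two drawn structures, the list of bonds that change and the question asked; it had no number of the calculation to lean on. The reaction is `C[C@@H]1[C@@H:2]2[CH2:8][CH2:3][CH2:7][C@H:4]12>>C[C@H]([CH:2]=[CH2:8])/[CH:4]=[CH:7]\[CH3:3]`.

What the drawing gives. The reactant `C[C@H]1[C@H:4]2[CH2:7][CH2:3][CH2:8][C@@H:2]12` is a five-membered ring sharing one edge, C4-C2, with a three-membered ring whose remaining carbon carries the methyl group. The product `[CH2:8]=[CH:2][C@@H](C)/[CH:4]=[CH:7]\[CH3:3]` is an open chain with two double bonds. Between the two pictures, C3-H7 forms, C7-H7 breaks, C4-C2 breaks and C3-C8 breaks. C4-C7 rises to a double bond, and C8-C2 rises to a double bond. The six reacting atoms H7, C7, C4, C2, C8 and C3 form a ring at the transition state.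

Now the forecast. The forecaster reasoned that a six-centre process giving up two carbon-carbon single bonds while shifting a hydrogen would demand much reorganisation. It thought that the three-membered ring bond would be weaker than an ordinary single bond, and it expected this to help. The methyl group was thought to be a spectator. From these points the forecaster concluded on its barrier. For the geometry, the forecaster pictured the hydrogen roughly in the middle between C7 and C3, with C7-H7 stretched accordingly. It expected C4-C2 to be already substantially broken. The forecaster judged bond breaking and bond forming to be roughly balanced, and it expected a central transition state.

The energies at ωB97X-D3/def2-TZVP are electronic energies in the gas phase, each side as the set optimised it: the energies and the saddle point come from the data set of Grambow, Pattanaik and Green, which checked that the motion of the imaginary mode fits the bonds that change and reports no path followed down from the saddle point. Ours, at B3LYP-D3(BJ)/def2-SVP on the set's geometries, are the bond orders (Wiberg, IAO basis), the IAO charges and any energy named at that level.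

Geometry of the saddle point comes next in these notes. The calculation gives C3-H7 at 1.48 Å and C7-H7 at 1.22 Å and C4-C2 at 2.10 Å and C3-C8 at 2.34 Å at the transition state. For reference, the ring bonds show a C4-C2 distance of 1.51 Å in the reactant and a C3-C8 distance of 1.54 Å. On the hydrogen between its two carbons: C7-H7 at the transition state, 1.22 Å, is shorter than C3-H7, 1.48 Å. The vibrational analysis gives a single imaginary frequency of 1237i cm-1.

How far has each bond come? On the bonds to hydrogen: C3-H7 stands at 32% of its change in bond order at the transition state, and C7-H7 stands at 40% of its change in bond order. On the ring bonds among the carbons: C4-C2 stands at 67% of its change in bond order, and C3-C8 stands at 66% of its change in bond order. Setting these side by side: at the transition state, C4-C2 and C3-C8 are about equally far along, and at the transition state, C7-H7 is less advanced than C4-C2. The bonds that gain double-bond character show a C4-C7 bond order of 1.35 at the transition state and a C8-C2 bond order of 1.58. Over the whole set, the four forming and breaking bonds have made 51% of their change in bond order on average, and the calculation gives a synchronicity of 0.80 at the transition state.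

A quick look at the charge on the shifting hydrogen: the calculation gives 0.12 e on H7 in the reactant and 0.22 e on H7 at the transition state.

Then the energies. The calculation gives a barrier of 98.7 kcal/mol above the reactant. For the balance between the two sides it gives a reaction energy that comes to 15.5 kcal/mol. For the way back it gives a reverse barrier of 83.2 kcal/mol above the product. A second value to keep beside these is a barrier of 89.6 kcal/mol above the reactant at B3LYP-D3(BJ)/def2-SVP//ωB97X-D3/def2-TZVP.

The verdicts, item by item. On the bond that hands over the hydrogen: the blind forecast of 1.35 Å for C7-H7 at the transition state is 0.13 Å longer than the calculated value and counts as a hit. On the three-membered ring bond: the forecast of 2.05 Å for C4-C2 is 0.05 Å shorter than the calculated value and counts as a hit. On the position of the saddle point: the blind forecast that the transition state would be central holds: this is a central transition state. On the height of the barrier: the blind forecast of 51.0 kcal/mol for the barrier lies 47.7 kcal/mol under the calculated value.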